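Notes on one step, so I can find it again: `C/[N:1]=[C:9](\O)O[CH2:6][C:4]#N>>C[N:1]([C:4]#N)[C@:9]1(O)O[CH2:6]1`. C6-C9 and N1-C4 are the bonds to be made, C6-C4 is the bond to be broken, and C9-N1 drops to a single bond. The steps classed with this one are steps that start from one molecule, taken from a public data set and computed anew; they share one pattern of bonds with it: a carbon-carbon bond forms, a carbon-nitrogen bond forms, a carbon-carbon bond breaks and a carbon-nitrogen double bond becomes a single bond. The sorting looks at the changing bonds and at which of them share an atom, at nothing beyond in the molecule; the members hold up to 10 non-hydrogen atoms.

The reactant is one open chain and the product is an isomer of it. N1 carries a methyl group and is double-bonded to C9. C9 carries a hydroxyl group and a second oxygen, and that oxygen leads on to the methylene carbon C6. C6 holds C4, the carbon of the cyano group, whose nitrogen ends the chain. Along the chain, C6 and C9 are linked through that oxygen alone, and N1 and C4 stand five atoms apart, counting both. At the saddle point C4, C6, C9 and N1 form a ring of four atoms. The product has a new three-membered ring made of C9, C6 and the oxygen between them, with the hydroxyl group and N1 as the two further substituents on C9. The cyano group now stands on N1, which bears it beside the methyl group.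

Counted from the minimum at the reactant end of the path: electronic energies, gas phase, geometries from B3LYP-D3(BJ)/def2-SVP throughout. The barrier of this step: 80.2 kcal/mol at B3LYP-D3(BJ)/def2-SVP; 84.4 kcal/mol at ωB97M-V/def2-TZVP; the move, +4.2 kcal/mol. For that change the class's median is -0.3 kcal/mol over 101 steps computed alike; eight of ten lie between -3.8 kcal/mol and +4.2 kcal/mol; this step lies at the upper edge of that span. A small median move, -0.3 kcal/mol: the allowance is what to mind; for a next step of this class computed alike, add the class's median to its barrier at B3LYP-D3(BJ)/def2-SVP and allow 4.5 kcal/mol either way for the barrier at ωB97M-V/def2-TZVP: the sum lay that near in eight of ten or more of the steps counted. If nothing is added, this step's barrier at B3LYP-D3(BJ)/def2-SVP is 4.2 kcal/mol off the one at ωB97M-V/def2-TZVP; adding the median gives 79.9 kcal/mol and leaves 4.5 kcal/mol: within the allowance; for this one step adding the median widens the miss. This step belongs to the 101 steps counted.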